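`FC(F)(F)[C:3]([O:1][C@H:8](c1ccc(Cl)cc1)[CH:2]=[CH2:7])=[NH:6]`

Six atoms, O1, C3, N6, C7, C2 and C8, make up the ring of the reacting atoms at the saddle point of this step: `FC(F)(F)[C:3]([O:1][C@H:8](c1ccc(Cl)cc1)[CH:2]=[CH2:7])=[NH:6]>>FC(F)(F)[C:3](=[O:1])[NH:6][CH2:7]/[CH:2]=[CH:8]/c1ccc(Cl)cc1`. That ring is a chair at the saddle point.

What changes around those atoms? In the drawing, N6-C7 forms and O1-C8 breaks. C3-O1 rises to a double bond and N6-C3 drops to a single bond. On the other side, C8-C2 rises to a double bond and C2-C7 drops to a single bond. The trifluoromethyl group stays on C3, and the chlorinated benzene ring stays on C8. The step drawn here, read from left to right, is a [3,3]-sigmatropic rearrangement of an allylic imidate to an amide (the Overman type).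

Where do the structures come from? The saddle point and the minima on both sides were optimised at B3LYP-D3(BJ)/def2-SVP, and every other level here is a single point on those geometries. Two questions remain open: what barrier does each level give for this one saddle point, and what reaction energy comes with it?

What follows is electronic energy at B3LYP-D3(BJ)/def2-SVP in the gas phase, with each barrier counted from the reactant at its lowest located minimum, wherever nothing else is named. The reference for this step is a barrier of 27.0 kcal/mol in electronic energy above the reactant at its lowest located minimum at B3LYP-D3(BJ)/def2-SVP in the gas phase.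

What do the single points give for the barrier? The first of them yields a barrier of 36.5 kcal/mol in electronic energy above the reactant at its lowest located minimum at M06-2X/6-31G(d)//B3LYP-D3(BJ)/def2-SVP in the gas phase. The second yields a barrier of 34.4 kcal/mol in electronic energy above the reactant at its lowest located minimum at M06-2X/6-311+G(d,p)//B3LYP-D3(BJ)/def2-SVP in the gas phase. A third single point brings a barrier of 35.6 kcal/mol in electronic energy above the reactant at its lowest located minimum at ωB97X-D/def2-SVP//B3LYP-D3(BJ)/def2-SVP in the gas phase. The fourth brings a barrier of 32.9 kcal/mol in electronic energy above the reactant at its lowest located minimum at ωB97X-D/def2-TZVP//B3LYP-D3(BJ)/def2-SVP in the gas phase. The fifth comes out as a barrier of 33.2 kcal/mol in electronic energy above the reactant at its lowest located minimum at ωB97M-V/def2-TZVP//B3LYP-D3(BJ)/def2-SVP in the gas phase.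

What about the step as a whole, from the reactant to the amide? The reference here is a reaction energy that comes to -23.1 kcal/mol in electronic energy between the reactant and the product, each at its lowest located minimum at B3LYP-D3(BJ)/def2-SVP in the gas phase. The single points then come in the same order, beginning with a reaction energy that comes to -19.0 kcal/mol in electronic energy between the reactant and the product, each at its lowest located minimum at M06-2X/6-31G(d)//B3LYP-D3(BJ)/def2-SVP in the gas phase. The second is a reaction energy that comes to -18.9 kcal/mol in electronic energy between the reactant and the product, each at its lowest located minimum at M06-2X/6-311+G(d,p)//B3LYP-D3(BJ)/def2-SVP in the gas phase. Third stands a reaction energy that comes to -23.3 kcal/mol in electronic energy between the reactant and the product, each at its lowest located minimum at ωB97X-D/def2-SVP//B3LYP-D3(BJ)/def2-SVP in the gas phase. Fourth stands a reaction energy that comes to -21.5 kcal/mol in electronic energy between the reactant and the product, each at its lowest located minimum at ωB97X-D/def2-TZVP//B3LYP-D3(BJ)/def2-SVP in the gas phase. The fifth is a reaction energy that comes to -18.5 kcal/mol in electronic energy between the reactant and the product, each at its lowest located minimum at ωB97M-V/def2-TZVP//B3LYP-D3(BJ)/def2-SVP in the gas phase.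

How far does each barrier lie from the reference? Taking the single points in the same order once again, in electronic energy in the gas phase, the change from B3LYP-D3(BJ)/def2-SVP to M06-2X/6-31G(d)//B3LYP-D3(BJ)/def2-SVP raises the barrier, counted from the reactant at its lowest located minimum, by 9.5 kcal/mol. For the second, in electronic energy in the gas phase, the change from B3LYP-D3(BJ)/def2-SVP to M06-2X/6-311+G(d,p)//B3LYP-D3(BJ)/def2-SVP raises the barrier, counted from the reactant at its lowest located minimum, by 7.4 kcal/mol. For the third, in electronic energy in the gas phase, the change from B3LYP-D3(BJ)/def2-SVP to ωB97X-D/def2-SVP//B3LYP-D3(BJ)/def2-SVP raises the barrier, counted from the reactant at its lowest located minimum, by 8.6 kcal/mol. For the fourth, in electronic energy in the gas phase, the change from B3LYP-D3(BJ)/def2-SVP to ωB97X-D/def2-TZVP//B3LYP-D3(BJ)/def2-SVP raises the barrier, counted from the reactant at its lowest located minimum, by 5.9 kcal/mol. Finally, in electronic energy in the gas phase, the change from B3LYP-D3(BJ)/def2-SVP to ωB97M-V/def2-TZVP//B3LYP-D3(BJ)/def2-SVP raises the barrier, counted from the reactant at its lowest located minimum, by 6.2 kcal/mol.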